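The alkyne `C#CC1CC1` carries a cyclopropyl group at one end of its triple bond and a hydrogen atom at the other. The cyclopropyl group is a saturated ring of three carbon atoms. In the labelled reaction, `[NH:7]=[NH:1].C1CC1[C:8]#[CH:4]>>C1CC1[CH:8]=[CH2:4].[N:7]#[N:1]`, the alkyne carbon that bears this ring is C8, and the terminal alkyne carbon with its own hydrogen atom is C4. The ring carbon bonded to C8 bears a single hydrogen atom. The partner is diimide, `[NH:7]=[NH:1]`, in which two nitrogen atoms are joined by a double bond and each nitrogen carries one hydrogen atom as its only substituent. H7 is bonded to N7, and H1 is bonded to N1.

Both of these hydrogen atoms pass from diimide to the alkyne in the same step. H7 moves from nitrogen to the terminal carbon: H7-N7 breaks and H7-C4 forms. H1 moves from the other nitrogen to the ring-bearing carbon: N1-H1 breaks and H1-C8 forms. Two bonds thus form and two break. Between the nitrogen atoms, N7-N1 rises to a triple bond, and between the carbon atoms, C4-C8 drops to a double bond.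

One product is dinitrogen, `[N:7]#[N:1]`, which holds N7 and N1 and carries neither of the transferred hydrogen atoms. The other is the alkene `[CH2:4]=[CH:8]C1CC1`. In it, C4 is a methylene end that bears the former H7 and the hydrogen atom it already held in the alkyne. C8 bears the former H1 and the cyclopropyl group. The ring is drawn unchanged on both sides of the arrow, and it stays attached to C8, now a carbon of the double bond.

As drawn, this reaction is a diimide reduction of an alkyne; a card of that class is counted over 43 such reactions that we have computed ourselves, each with a path that joins its two ends; all of them pair diimide in its cis form with ethyne or another terminal alkyne. A barrier counts from the separated molecules; all energies are electronic, at ωB97M-V/def2-TZVP//B3LYP-D3(BJ)/def2-SVP in the gas phase. The card's barriers have a median of 3.4 kcal/mol; eight of ten lie between 2.1 kcal/mol and 3.9 kcal/mol. As an estimate for a member left out, the median of the others has a mean absolute error of 0.6 kcal/mol; for 95% of the members it lies within two kcal/mol. This reaction's own estimate, made without it, is 3.4 kcal/mol. The calculation gives a barrier of 2.8 kcal/mol. This barrier lies inside the span in which eight of ten of the card's barriers lie. The estimate missed by 0.6 kcal/mol, too high; that is about as large as the card's mean error of 0.6 kcal/mol. At the saddle point, H7-C4: between 1.67 Å and 1.75 Å in eight of ten of the card's reactions, 1.72 Å by the card's estimate, 1.70 Å in the calculation; H1-C8: between 1.72 Å and 1.78 Å in eight of ten of the card's reactions, 1.75 Å by the card's estimate, 1.74 Å in the calculation; H7-N7: between 1.11 Å and 1.13 Å in eight of ten of the card's reactions, 1.11 Å by the card's estimate, 1.12 Å in the calculation; N1-H1: between 1.10 Å and 1.11 Å in eight of ten of the card's reactions, 1.11 Å by the card's estimate, 1.11 Å in the calculation. By how far its bonds have changed, this is an early transition state.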